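How high is the barrier for putting a phenoxide oxygen where this substrate carries chlorine, and what do the two reacting bonds look like at the saddle point?

The step as drawn: `c1(C#Cc2c(cccc2F)F)ccc2ncc[c:5](c2c1)[Cl:9].c1[c:7](cccc1)[O-:2]>>c1[c:7](cccc1)[O:2][c:5]1ccnc2ccc(C#Cc3c(cccc3F)F)cc21.[Cl-:9]`.

The change drawn is an attack of an anion on an aromatic carbon that carries a halogen.

The substrate has two fused six-membered rings, and one of them holds a ring nitrogen. C5 belongs to that nitrogen ring, three bonds from the nitrogen, and carries Cl9. Its ring neighbours are a carbon bearing hydrogen and a fusion carbon. The other ring carries a triple bond, and across that triple bond sits a phenyl ring with two fluorines. On the phenoxide, O2 bears the formal negative charge and is bonded to C7. As drawn, C5-O2 forms and C5-Cl9 breaks.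

Open questions for later me: how long are these two bonds at the saddle point, how much bond order does each carry there, and which partner gives up electrons?

Lengths, beginning with the substrate, which has C5-Cl9 measuring 1.73 Å at the reactant end of the path. The saddle point shows lengths of 1.90 Å for C5-O2 and 1.77 Å for C5-Cl9 at the transition state. For comparison, the other side of the step has C5-O2 at 1.36 Å at the path's end.

A note on terms: charges and Wiberg bond orders come from GFN2-xTB. The two reacting bonds carry a bond order of 0.39 for C5-O2 in the transition state and a bond order of 0.92 for C5-Cl9. The bond that joins O2 to its phenyl ring is drawn single on both sides, and the calculation gives a bond order of 1.23 for C7-O2.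

Which partner gives electrons? The phenoxide has given up charge at the saddle point, and the substrate has taken up charge at the saddle point.

Now the energies: barriers count from the two partners' complex, in gas-phase electronic energy, if nothing else is said.

Energies and geometries were taken from a neural network potential, OrbMol v2.

How high is the step, then? The computed answer is a barrier that comes to 8.0 kcal/mol. The path was traced from a single starting conformer.

And where do the products lie? The step comes out with a -21.4 kcal/mol reaction energy from start to end of the path, the products staying together as one complex. The potential aims to copy ωB97M-V in def2-TZVPD. To agree with DFT on similar steps, the energy of the saddle point was lowered by three tenths of a kcal/mol.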